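Start with the groups, straight off the drawing of `CC(C)C[C:9]1=[C:3](Cl)[CH2:8][N:7]=[N:1][CH2:6]1>>CC(C)C[C:9]([C:3](Cl)=[CH2:8])=[CH2:6].[N:7]#[N:1]`. A chlorine sits on C3 and an isobutyl group sits on C9, attached through its methylene carbon; the branching carbon of that group carries two methyl groups and stands one carbon away from C9. C3 and C9 carry no hydrogen. C8 and C6 are the two methylene carbons of the ring and carry two hydrogens each. C8 is the neighbour of C3, the carbon with the chlorine, and C6 is the neighbour of C9, the carbon with the isobutyl group. N7 and N1 carry no substituent: N7 is bonded to C8, N1 is bonded to C6, and a double bond joins N7 and N1. The reactant `CC(C)C[C:9]1=[C:3](Cl)[CH2:8][N:7]=[N:1][CH2:6]1` is therefore a six-membered ring with four carbons and two nitrogens, reading C9, C3, C8, N7, N1, C6 around the ring, and its two double bonds are C3-C9 and N1-N7. One side of the ring carries the chlorine and the other side carries the isobutyl group.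

As drawn, from left to right, this step is a retro-Diels-Alder loss of dinitrogen from a 3,6-dihydropyridazine to a diene.

Now the account of the bonds, six of them in all. Two bonds break: C8-N7 and C6-N1. These are the two carbon-nitrogen single bonds of the ring, and losing both opens it and frees N7 and N1 as `[N:7]#[N:1]`. In that molecule N1-N7 rises to a triple bond. On the carbon side, C8-C3 rises to a double bond, C9-C6 rises to a double bond, and C3-C9 drops to a single bond. No new connection between atoms appears in this step: each bond that gains order already links its two atoms in the reactant. The carbon product is `[CH2:8]=[C:3](Cl)[C:9](=[CH2:6])CC(C)C`, with its chain reading C6, C9, C3, C8. C6 and C8 are its two methylene ends. The chlorine and the isobutyl group stay on the atoms that carried them in the ring, C3 and C9, which are now the two inner carbons of the diene.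

How far a bond has come means the share that it has made of its change in Wiberg bond order between the path's two ends; energies are electronic, at B3LYP-D3(BJ)/def2-SVP, in the gas phase, counted from the minimum at the reactant end of the path. 10.9 kcal/mol is the barrier, -31.4 kcal/mol the reaction energy. The saddle point in numbers: C8-N7 1.84 Å (bond order 0.58) and C6-N1 1.84 Å (bond order 0.58). 40%: so far, on the mean, the two breaking bonds have come at the saddle point; over 274 steps of the class, computed alike, the median is 38%, and the middle eight tenths run from 35% to 41%: this step lies at the upper edge of that span, within a point of its end. Of these steps the half with a reaction energy of -31.5 kcal/mol or under has its saddle points at a median of 38%, the other half at 39%: within a point of each other: in this class the two halves do not part; this step is of the less downhill half. Beside two other classes computed alike, from the most downhill on, each with its median reaction energy and the median of how far the bonds have come at its saddle points: this step's own class, 274 steps: -31.5 kcal/mol, 38%; 120 steps of the kind a propargyl Claisen-type [3,3]-sigmatropic rearrangement to an allene: -24.9 kcal/mol, 38%; 210 steps of the kind an electrocyclic ring opening of a cyclobutene: -9.5 kcal/mol, 45%. On a next step of this step's class allow for 3 points to either side of the class's median: eight of ten or more of its steps lie within that. This step's reaction energy is better taken from ωB97M-V/def2-TZVP, which on the same geometries gives -36.6 kcal/mol. At ωB97M-V/def2-TZVP the median reaction energy for this step's class would be about -36 kcal/mol in place of -31.5 kcal/mol.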